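`Cl[C:1]1=[CH:5][CH:6]=[CH:9]C1.C=C[CH:8]=[O:2]`

Study note, ring first: at the saddle point the reacting atoms C1, C5, C6, C9, O2 and C8 form a ring of six atoms, exo with vinyl as the reference group. The reaction as drawn is `Cl[C:1]1=[CH:5][CH:6]=[CH:9]C1.C=C[CH:8]=[O:2]>>C=C[C@@H:8]1[C@:1]2(Cl)C[C@@H:9]([CH:6]=[CH:5]2)[O:2]1`. As drawn, from left to right, this step is a hetero-Diels-Alder reaction of a diene with a heterodienophile. The diene, `Cl[C:1]1=[CH:5][CH:6]=[CH:9]C1`, is a five-membered carbon ring with double bonds C1-C5 and C6-C9, and a methylene carbon links C1 to C9. Its two ends are C1, which bears the chlorine, and C9, which bears one hydrogen. The heterodienophile, `C=C[CH:8]=[O:2]`, is acrolein: its reacting unit is the carbon-oxygen double bond C8-O2, and C8 carries one hydrogen and the vinyl group. Two bonds form: C1-C8 joins the chlorine-bearing end to the carbonyl carbon, and C9-O2 joins the other end to the oxygen. C8-O2 drops to a single bond, as do C1-C5 and C6-C9, while C5-C6 rises to a double bond. New in the product, `C=C[C@H:8]1[O:2][C@@H:9]2[CH:6]=[CH:5][C@@:1]1(Cl)C2`, is a bridged bicyclic skeleton: the methylene carbon, C5-C6 and C8-O2 each span C1 and C9. C1 now bears chlorine and C8 as well as its two ring neighbours, and C9 bears O2.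
Both barriers count from the separated molecules, at B3LYP-D3(BJ)/def2-SVP, with geometries and harmonic frequencies of that level, as ideal gases at 298.15 K and 1 atm each; in this class two molecules meet at the saddle point. A Gibbs free energy of activation adds to the electronic barrier the changes in zero-point energy, thermal enthalpy and, times minus the temperature, entropy. In electronic energy the barrier is 18.7 kcal/mol, in free energy 33.8 kcal/mol: this step's correction comes to +15.1 kcal/mol. At the saddle point the two partners travel and tumble as one body; the free motion that is lost shows in the entropy term, +14.1 kcal/mol by itself. Four in five of 630 counted steps of the class show a correction from +14.2 kcal/mol to +15.9 kcal/mol, median +15.1 kcal/mol; this step's correction lies inside that range. A margin of 0.9 kcal/mol around the electronic barrier plus 15.1 kcal/mol took in at least four in five of these steps: keep it for a further step. For this step the sum is 33.8 kcal/mol, the computed barrier 33.8 kcal/mol: a gap of 0.0 kcal/mol, inside the margin.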